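What has to be known before any number is allowed in? The drawn structures come first, and anyone can read them. Every member joins a diene to the same partner, `N#C/C=C/Cl`, and the methyl member can stand as the example: `C[C:5]([CH:8]=[CH2:4])=[CH2:6].N#C/[CH:9]=[CH:1]/Cl>>C[C:5]1=[CH:8][CH2:4][C@H:1](Cl)[C@@H:9](C#N)[CH2:6]1`. In that partner C9 carries the cyano group and C1 carries the chlorine atom, and these two carbons share the double bond that reacts. In the diene, C5 carries the group that varies. C5 is bonded to C6 and to C8, and C8 is bonded to C4. The varied group therefore sits directly on a reacting atom: C6 is the neighbour of the carbon that bears it, and C4 lies two bonds from that carbon.

What must change is common to all eleven members. C4-C1 forms and C6-C9 forms, and the reacting atoms make a ring of six atoms at the transition state. C8-C5 rises to a double bond. C4-C8 drops to a single bond, C5-C6 drops to a single bond, and C1-C9 drops to a single bond.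

What differs is the atom that the varied group places on C5. In the methyl, ethyl, propyl, cyclopropyl and trifluoromethyl members it is carbon; in the methoxy and acetoxy members, oxygen; in the fluoro, chloro and bromo members, a halogen atom; in the methylsulfonyl member, sulfur. Two of the dienes as drawn are `C=CC(=C)OC` and `C=CC(=C)S(C)(=O)=O`.

Two things stay open. How high is the barrier for each member? And which quantity at the transition state changes from member to member along with that barrier?

An energy means nothing until its terms are fixed: the level is ωB97M-V/def2-TZVP//B3LYP-D3(BJ)/def2-SVP in the gas phase and the energies are given in electronic energy, unless something else is named; a barrier is counted from the separated molecules. The members are compared by their exo transition states, and the endo ones are left out. Does an oxygen atom on C5 settle the height? The acetoxy member is one test: the barrier in electronic energy above the separated molecules at ωB97M-V/def2-TZVP//B3LYP-D3(BJ)/def2-SVP in the gas phase for the methyl member, 20.6 kcal/mol, is higher than that for the acetoxy member, 18.4 kcal/mol. Next come the methoxy and fluoro members: the highest barriers in electronic energy above the separated molecules at ωB97M-V/def2-TZVP//B3LYP-D3(BJ)/def2-SVP in the gas phase in the series are about the same: 22.4 kcal/mol for the methoxy member and 22.0 kcal/mol for the fluoro member. What of the other halogen atoms? The barrier in electronic energy above the separated molecules at ωB97M-V/def2-TZVP//B3LYP-D3(BJ)/def2-SVP in the gas phase for the bromo member, 20.5 kcal/mol, and that for the chloro member, 20.8 kcal/mol, are about the same. And the groups with carbon on C5? The barrier in electronic energy above the separated molecules at ωB97M-V/def2-TZVP//B3LYP-D3(BJ)/def2-SVP in the gas phase for the ethyl member, 19.7 kcal/mol, and that for the trifluoromethyl member, 19.2 kcal/mol, are about the same. The propyl member stands beside the one with sulfur: the barrier in electronic energy above the separated molecules at ωB97M-V/def2-TZVP//B3LYP-D3(BJ)/def2-SVP in the gas phase for the methylsulfonyl member, 17.6 kcal/mol, is lower than that for the propyl member, 19.2 kcal/mol. Still open is the remaining group, which comes with a 19.2 kcal/mol barrier in electronic energy above the separated molecules at ωB97M-V/def2-TZVP//B3LYP-D3(BJ)/def2-SVP in the gas phase for the cyclopropyl member. Across the members the calculation leaves a range of 4.8 kcal/mol between the lowest and the highest value of the barrier in electronic energy above the separated molecules at ωB97M-V/def2-TZVP//B3LYP-D3(BJ)/def2-SVP in the gas phase in the series.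

What has to be known next is where the new bonds stand, and that needs a convention of its own: by bond order is meant the Wiberg bond order in the IAO basis, by charge the IAO charge, at B3LYP-D3(BJ)/def2-SVP. How far has the ring closure come at the saddle point? The transition state is early in all eleven members. Are the two forming bonds of one length? C4-C1 at the transition state of the methyl member, 2.14 Å, is shorter than C6-C9, 2.38 Å. The methoxy group gives a pair to set beside it: C6-C9 at the transition state of the methoxy member, 2.36 Å, is longer than C4-C1, 2.12 Å. One further pair needs a look of its own: C4-C1 at the transition state of the methylsulfonyl member, 2.23 Å, is shorter than C6-C9, 2.27 Å, and C4-C1 and C6-C9 are about equally far along at the transition state of the methylsulfonyl member.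

Lengths are one quantity and charges are another. The atom to ask about is C6, the neighbour of the carbon that carries the varied group. What charge does it hold in each member? Where carbon stands on C5, the calculation finds a charge of -0.25 e on C6 at the transition state of the methyl member, a charge of -0.25 e on C6 at the transition state of the ethyl member and a charge of -0.25 e on C6 at the transition state of the propyl member. Next to these come a charge of -0.25 e on C6 at the transition state of the cyclopropyl member and a charge of -0.23 e on C6 at the transition state of the trifluoromethyl member. With a halogen atom on C5 there are a charge of -0.25 e on C6 at the transition state of the bromo member, a charge of -0.26 e on C6 at the transition state of the chloro member and a charge of -0.30 e on C6 at the transition state of the fluoro member. With oxygen on C5 the optimised structures have a charge of -0.27 e on C6 at the transition state of the acetoxy member and a charge of -0.32 e on C6 at the transition state of the methoxy member. The sulfur atom on C5 goes with a charge of -0.23 e on C6 at the transition state of the methylsulfonyl member. Does the charge on C6 at the transition state go along with the barrier?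

Among the eleven members, in every pair that differs in both, the lower barrier in electronic energy above the separated molecules at ωB97M-V/def2-TZVP//B3LYP-D3(BJ)/def2-SVP in the gas phase goes with the less negative charge on C6 at the transition state; in nineteen further pairs the barrier differs though that charge does not.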